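How far along its path does the saddle point of this step lie, and where does that place the step among others of its class? The step in question is `C[CH:7]=[C:2]=O.CC[CH:8]=[O:9]>>CC[C@@H:8]1[C@H:7](C)[C:2](=O)[O:9]1`.

The answer starts with what the structures carry at the reacting atoms. C7 is the substituted end of the ketene: it bears a methyl group and one hydrogen, and a double bond ties it to C2. C2 is the central carbon of the ketene: it bears no hydrogen, and its other neighbour is the terminal oxygen, joined by a second double bond. In the other molecule, `CC[CH:8]=[O:9]`, C8 is the aldehyde carbon: it bears an ethyl group and one hydrogen, and a double bond ties it to O9. O9 carries no further group. Of the two carbons that are to meet, C7 thus carries a methyl group and C8 an ethyl group.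

As drawn, from left to right, this step is a [2+2] cycloaddition of a ketene with a carbonyl compound to a beta-lactone.

Two bonds form between the two molecules. C7-C8 forms between the methyl-bearing carbon and the ethyl-bearing carbon. C2-O9 forms between the central carbon of the ketene and the aldehyde oxygen. C7-C2 drops to a single bond, and C8-O9 drops to a single bond. Every atom of the two reactants is found again in the product.

The product has a ring of four atoms, three carbons and one oxygen. Going round it, O9 is joined to C2, C2 to C7, C7 to C8, and C8 back to O9. The terminal oxygen stays on C2, now as the carbonyl oxygen of the cyclic ester group. C7 still bears its methyl group and its hydrogen, and C8 still bears its ethyl group and its hydrogen, on neighbouring ring carbons. Each of these two carbons is a stereocentre in the product, and the product is drawn with one defined configuration at each.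

How far a bond has come means the share that it has made of its change in Wiberg bond order between the path's two ends; energies are electronic, at B3LYP-D3(BJ)/def2-SVP, in the gas phase, counted from the complex of the two partners. The barrier comes to 24.3 kcal/mol, the reaction energy to -28.2 kcal/mol. At the saddle point C7-C8 measures 2.34 Å (bond order 0.29) and C2-O9 measures 1.77 Å (bond order 0.44). 36%: so far, on the mean, the two forming bonds have come at the saddle point; over 342 steps of the class, computed alike, the median is 34%, and the middle eight tenths run from 29% to 41%: this step lies inside that span. Of these steps the half with a reaction energy of -30.7 kcal/mol or under has its saddle points at a median of 32%, the other half at 36%: 4 points apart, the more downhill half the less far along, but step by step the tie is weak (a correlation of +0.33 between reaction energy and progress; under +0.50): in this class the two halves do not part clearly; this step is of the less downhill half. Beside two other classes computed alike, from the most downhill on, each with its median reaction energy and the median of how far the bonds have come at its saddle points: a 1,3-dipolar cycloaddition of a nitrile ylide to an alkyne, 46 steps: -91.5 kcal/mol, 16%; this step's class, 342 steps: -30.7 kcal/mol, 34%; a loss of carbon monoxide from a pyrrole-2,3-dione to an imidoylketene, 49 steps: +39.7 kcal/mol, 75%. On a next step of this step's class allow for 7 points to either side of the class's median: eight of ten or more of its steps lie within that. At the more reliable ωB97M-V/def2-TZVP the median reaction energy for the loss of carbon monoxide from a pyrrole-2,3-dione to an imidoylketene would be about +31 kcal/mol in place of +39.7 kcal/mol.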